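Which bonds have to be made and broken in `O=[c:2]1[o:7][n:9][c:3]([CH2:4]CC(F)F)[o:8]1>>O=[C:2]=[O:7].FC(F)C[CH2:4][N:9]=[C:3]=[O:8]`? One has to be made, C4-N9, and three have to be broken: C4-C3, N9-O7 and C2-O8. The step drawn here, read from left to right, is a loss of carbon dioxide from a dioxazolone to an isocyanate (the Lossen type). What do you have on the left? One molecule, with a five-membered ring of C2, O7, N9, C3 and O8. Look at C2 and you find both ring oxygens, O7 and O8, on it, along with a carbonyl oxygen outside the ring. N9 is bound to O7 and, by a double bond, to C3. C3 is also bound to O8 and to C4, which starts the side chain. What is that chain? It is three carbons long: C4 is a methylene group, the next carbon is a second methylene group, and the end carbon bears two fluorines and one hydrogen. On the right you have two molecules. One is carbon dioxide, built from C2, O7 and the carbonyl oxygen, and O7-C2 rises to a double bond. The other is an open-chain isocyanate, in which C3-O8 rises to a double bond. Where has the side chain gone? C4 passes from C3 to N9 and carries the chain with it. By reaction energy is meant the difference between the separate, relaxed molecules of the two sides; the geometries come from B3LYP-D3(BJ)/def2-SVP and stay the same at both levels; electronic energies in the gas phase are used throughout. For this step the calculation gives a reaction energy of -39.0 kcal/mol at B3LYP-D3(BJ)/def2-SVP and of -44.2 kcal/mol at B3LYP-D3(BJ)/def2-TZVP: the reaction energy shifts by -5.2 kcal/mol. For this class (256 counted steps), shifts run from -4.5 kcal/mol to -3.5 kcal/mol in eight cases of ten, with a median of -3.9 kcal/mol; this step, one of those counted, lies under that span. For a further step in this class, the reaction energy at B3LYP-D3(BJ)/def2-TZVP is estimated as the one at B3LYP-D3(BJ)/def2-SVP less 3.9 kcal/mol; 0.6 kcal/mol is the margin, that span's farthest reach from its median; that margin is on the change of level alone. Worked on this step, -39.0 kcal/mol less 3.9 kcal/mol makes -42.9 kcal/mol, where B3LYP-D3(BJ)/def2-TZVP gives -44.2 kcal/mol, a gap of 1.3 kcal/mol, outside the margin.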